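Look at the reacting atoms in this drawing: `Cl[C@H]1C([C@@H]2O[C@@]3([C@H]([C@H]4C(C[C@@H:6]([O:4][C:5](=[O:8])C)[C@H:2](OC(=O)C)[C@@]4([C@H]([C@@H]2OC(=O)C)OC(C)=O)C)=C)OC(C)=O)[C@@H](C)C(=O)O[C@H]31)=C>>O([C@H]1[C@@H]2[C@](C)([C:2](=[CH:6]CC2=C)OC(C)=O)[C@@H](OC(C)=O)[C@@H]([C@H]2O[C@@]31[C@@H](C)C(O[C@H]3[C@@H](Cl)C2=C)=O)OC(=O)C)C(=O)C.[OH:8][C:5](C)=[O:4]`. Read left to right, the step is a loss of acetic acid from an acetate. What sits on C6? It carries one hydrogen, the acetate bound through O4, and a ring methylene next to it. And on C2? You find H2, a second acetate and a neighbouring quaternary carbon with a methyl group.

Which bonds have to change? O8-H2 forms, C6-O4 breaks and C2-H2 breaks. C5-O8 falls to a single bond, and O4-C5 turns into a double bond. C6-C2 turns into a double bond too.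

Now, what would you expect from the structures alone? The forecaster reasoned that C6 would carry partial positive charge at the transition state. It thought that C6-O4 should be stretched further than C2-H2. The forecaster argued that the acetoxy group on C2 would disfavour positive charge next to C6. It also reasoned that H2 would be somewhat more acidic and that the enol ester would keep some conjugation. The forecaster judged that these effects would roughly cancel. It assumed that the polycycle would need some twisting to bring C2-H2 and C6-O4 into line. The forecaster inferred its barrier from these competing effects.

How long are the two breaking bonds in the reactant? You have C6-O4 of length 1.44 Å in the path's first minimum and a C2-H2 distance of 1.09 Å at the path's reactant end. And at the transition state? The optimised structure shows lengths of 1.19 Å for O8-H2 and 1.99 Å for C6-O4 and 1.43 Å for C2-H2 in the transition structure. The forecast of 2.15 Å for C6-O4 proved 0.16 Å too long. On the hydrogen side, the guess of 1.30 Å for C2-H2 proved 0.13 Å too short. In the acetic acid that forms, the computation shows O8-H2 at 0.98 Å at the path's end.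

GFN2-xTB yielded the bond orders, of Wiberg's kind. What do they tell you about the saddle point? Around the moving hydrogen and the leaving oxygen, you read an O8-H2 bond order of 0.50 in the transition structure, a C6-O4 bond order of 0.30 and a C2-H2 bond order of 0.32. The remaining three bonds show a C5-O8 bond order of 1.36, an O4-C5 bond order of 1.52 and a C6-C2 bond order of 1.37.

So how high does the barrier lie? The source of both energies and geometries is OrbMol v2 (a neural network potential). The potential aims to copy ωB97M-V in def2-TZVPD. Electronic energies were corrected by a small network trained on similar steps at the potential's target DFT level. For this step, values are gas-phase free energy (low modes treated after Grimme, 1 atm and 298 K), measured from the reactant-side minimum. On that footing, the step has a 52.1 kcal/mol barrier. The blind forecast of 46.0 kcal/mol for the barrier lay 6.1 kcal/mol too low. And the products? Here the calculation reports an energy of reaction of 15.6 kcal/mol, between the path's two minima, with the products together as one complex. A single initial conformer underlies the barrier. Not drawn is a hydrogen bond at the end, from the former H2 to a carbonyl oxygen. The correction enters the electronic energy only, and the thermal terms are the potential's own.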